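A: What can be said about this barrier before anything is computed for this molecule? Let us begin with the drawings. The reactant is `CC([C:3](N)=[O:7])[CH:2]([NH2:6])[CH2:9]O`, the product `[H]/[N:6]=[CH:2]/C(C)[C:3](N)([OH:7])[CH2:9]O`.

B: Read the bonds off for me.

A: C9 is the methylene carbon that carries the hydroxyl group. In the reactant it is bonded to C2, the carbon that bears the amino nitrogen N6. In the product it is bonded to C3, the former amide carbon. C2-C9 breaks and C9-C3 forms.

B: And the hydrogen?

A: H6 leaves N6 and ends on O7. N6-H6 breaks and O7-H6 forms. In the drawings C2-N6 rises to a double bond, giving the imine, and C3-O7 drops to a single bond.

B: Two bonds form, two break. What ring do the reacting atoms trace at the transition state?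

A: A ring of six atoms: C2, N6, H6, O7, C3 and C9.

B: Then the energy. Under which convention?

A: For what comes next, the level is ωB97M-V/def2-TZVP//B3LYP-D3(BJ)/def2-SVP in the gas phase and the energies are given in electronic energy, unless something else is named; a barrier is counted from the minimum at the reactant end of the path. For this molecule the calculation finds a barrier of 79.7 kcal/mol in electronic energy above the minimum at the reactant end of the path at ωB97M-V/def2-TZVP//B3LYP-D3(BJ)/def2-SVP in the gas phase.

B: And the two ends of the path?

A: Between them lies a reaction energy of 23.1 kcal/mol in electronic energy between the minima at the two ends of the path at ωB97M-V/def2-TZVP//B3LYP-D3(BJ)/def2-SVP in the gas phase.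

B: Now step back. What was available from related reactions, and what makes them related?

A: Let me set out the ground before the numbers.

What makes these reactions one class: C9-C3 and O7-H6 form, C2-C9 and N6-H6 break, and C2-N6 and C3-O7 change their bond order; one reactant molecule; the RGD1 data set, computed anew at B3LYP-D3(BJ)/def2-SVP. Nothing else is shared by rule.

The numbers of the class are counted over 47 of the reactions of this class from the RGD1 data set that we have computed anew, each with a path of our own that joins its two ends.

B: Where do their barriers lie?

A: The anchor is a median barrier of the class of 69.4 kcal/mol in electronic energy above the minimum at the reactant end of the path. Toward the bottom of the spread stands a 10th-percentile barrier of the class of 50.7 kcal/mol.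

B: What does that give for our case when our case is kept out?

A: Here the class card's estimate of 69.3 kcal/mol for the barrier in electronic energy above the minimum at the reactant end of the path at ωB97M-V/def2-TZVP//B3LYP-D3(BJ)/def2-SVP in the gas phase, made without this reaction, came out 10.4 kcal/mol too low.

B: How does such an estimate do across the set?

A: The count over the set is a mean absolute error of 12.1 kcal/mol for the card's own estimate of the barrier in electronic energy (the median of the other members), each member left out in turn.

B: Can the same card say something about the geometry of the saddle point? Take the two carbon-carbon bonds.

A: For the forming one, the class card's estimate of 1.97 Å for C9-C3 at the transition state, made without this reaction, came out 0.11 Å too short. For the breaking one, the class card's estimate of 2.38 Å for C2-C9 at the transition state, made without this reaction, came out 0.11 Å too short. The set itself shows a 10th-percentile C2-C9 length of 2.14 Å at the transition states of the class.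

B: And the two bonds to H6?

A: On the nitrogen side the set has a median N6-H6 length of 1.08 Å, and the class card's estimate of 1.08 Å for N6-H6 at the transition state, made without this reaction, came out 0.02 Å too long. On the oxygen side, the class card's estimate of 1.57 Å for O7-H6 at the transition state, made without this reaction, came out 0.08 Å too short.

B: The calculated lengths side by side, please.

A: The optimised saddle point has lengths of 2.08 Å for C9-C3 and 1.65 Å for O7-H6 and 2.49 Å for C2-C9 and 1.06 Å for N6-H6 at the transition state.

B: How far has the carbon shift come against the hydrogen transfer? Say what the yardstick is.

A: In this text by bond order is meant the Wiberg bond order in the IAO basis, at B3LYP-D3(BJ)/def2-SVP. On that yardstick C9-C3 is further along than O7-H6 at the transition state, and at the transition state, N6-H6 is less advanced than C2-C9.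

B: Where on the path does the saddle point lie?

A: By the calculation, the saddle point is central.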